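Which groups sit on or next to the reacting atoms in `N#C[C:5]1=[C:9](C#N)[C@H:8]2[CH2:7][CH2:6][C@@H:10]1[CH:2]=[C:3]2c1ccco1>>N#C[c:5]1[c:9](C#N)[cH:8][c:3](-c2ccco2)[cH:2][cH:10]1.[CH2:7]=[CH2:6]`? Cyano groups sit on C5 and C9, one on each, and a furan ring sits on C3, joined through the carbon beside its oxygen. C2 carries one hydrogen, and C6 and C7 are methylene carbons. The step drawn here, read from left to right, is a retro-Diels-Alder loss of an alkene from a bicyclooctadiene to an arene.

What is the skeleton of the reactant? C8 and C10 are bridgeheads, each with one hydrogen, and both are drawn as stereocentres. Three bridges of two carbons join them: C9 and C5, linked by a double bond; C3 and C2, linked by a double bond; and C7 and C6, linked by a single bond. Any two of these bridges make a six-membered ring with the bridgeheads.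

What flanks each bridgehead? C8 stands between C9, with its cyano group, and C3, with its furan ring. C10 stands between C5, with its cyano group, and C2, with its hydrogen.

Which bonds break? Two do: C8-C7 and C10-C6, the bonds that tie the saturated bridge to the bridgeheads. C6-C7 rises to a double bond, and these two carbons leave as ethene, `C=C`.

What do the six remaining carbons become? C8-C9, C8-C3, C5-C10 and C10-C2 gain double-bond character, while C9-C5 and C2-C3, double as drawn in the reactant, become bonds of the new ring. The product `N#C[c:5]1[cH:10][cH:2][c:3](-c2ccco2)[cH:8][c:9]1C#N` has a benzene ring running through C5, C9, C8, C3, C2 and C10. C5 and C9 bear the cyano groups, C3 bears the furan ring, and C8, C2 and C10 bear one hydrogen each.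

Counted from the reactant at its lowest located minimum: electronic energies, gas phase, geometries from B3LYP-D3(BJ)/def2-SVP throughout. +3.2 kcal/mol: by so much this step's barrier moves from M06-2X/def2-TZVP, 33.8 kcal/mol, to ωB97M-V/def2-TZVP, 37.0 kcal/mol. The 112 steps of its class computed alike show +3.2 kcal/mol in the median for that change, eight of ten between +2.9 kcal/mol and +3.5 kcal/mol: this step lies inside that span. The barrier at M06-2X/def2-TZVP with the class's median added came within 0.3 kcal/mol of the barrier at ωB97M-V/def2-TZVP in eight of ten or more of these steps: allow for as much on a next step of the class. On this step itself 33.8 kcal/mol with the median added gives 37.0 kcal/mol, 0.0 kcal/mol from the 37.0 kcal/mol at ωB97M-V/def2-TZVP: within that allowance; taken as it is, the barrier at M06-2X/def2-TZVP misses that at ωB97M-V/def2-TZVP by 3.2 kcal/mol; this step is itself among the 112 steps counted.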